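A: The forecaster had the structures, the list of bonds that change and the question. It had no number from the calculation. The step as drawn is `c1ncc(cc1)C1C[C@@H](N(C(=O)[c:8]2sc([cH:9][cH:2]2)-c2ccc3CNCCc3c2)N=1)c1c(cccc1F)O.[CH3:6]>>c1c(C2=[CH:9][C@@H:2]([C:8](C(=O)N3[C@H](CC(c4cccnc4)=N3)c3c(F)cccc3O)S2)[CH3:6])cc2c(c1)CNCC2`.

B: Read it for me.

A: C8, C2 and C9 lie in a five-membered ring with sulfur. C8 bears the carbonyl group, and C2 bears a hydrogen. In the product C2 also bears the methyl group through the new bond C2-C6, and the unpaired electron is drawn on C8. The drawing shows an attack of a small carbon radical at a carbon of a five-membered aromatic ring.

B: What did the forecaster make of the cost?

A: It reasoned that the ring would pay for the addition, though a thiophene should pay less than a benzene. The forecaster thought the radical at C8 would gain from the sulfur lone pair and the carbonyl group on either side of it. It argued that part of this gain should be felt at the saddle point.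

B: And the attacking radical?

A: The forecaster judged the methyl radical to be nearly neutral to slightly nucleophilic. It expected the carbonyl-bearing ring to accept that radical reasonably well.

B: How did this become a free energy barrier?

A: The forecaster guessed an electronic barrier a little under that of methyl addition to benzene. It reasoned that bringing two separate species together at one atmosphere would cost translational and rotational entropy on top.

B: And the forming bond?

A: The forecaster expected a clearly exothermic step with an early transition state. It judged that this reasonably activated position should put C2-C6 in the transition state slightly beyond what methyl additions generally show.

B: Now the calculation. What is the setting for its energies?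

A: Gas-phase free energy (low modes treated after Grimme, 298 K, 1 atm) is meant, counted from the isolated molecules. A neural network potential named OrbMol v2 gave both energies and geometries.

B: How high is the barrier?

A: The calculation returns a barrier of 16.6 kcal/mol. The blind forecast of 15.5 kcal/mol for the barrier lies 1.1 kcal/mol under the calculated value. A single starting conformer lies behind the barrier.

B: And the two sides of the step?

A: The step has a reaction energy of -10.9 kcal/mol, between the separated, relaxed molecules of both sides.

B: What do the ring bonds at C2 look like?

A: For the first of them the structures show C8-C2 measuring 1.37 Å at the start of the path, a C8-C2 distance of 1.39 Å at the saddle and a C8-C2 distance of 1.50 Å at the path's end. The other ring bond shows a C2-C9 separation of 1.41 Å in the path's first minimum, a C2-C9 distance of 1.43 Å at the saddle point and a C2-C9 distance of 1.50 Å at the path's end.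

B: And the new bond?

A: The product structure has C2-C6 measuring 1.54 Å at the end of the path.

B: At the transition state?

A: The computed structure shows C2-C6 of length 2.27 Å at the saddle point. The forecast of 2.29 Å for C2-C6 is 0.02 Å longer than the calculated value. The potential stands in for ωB97M-V in def2-TZVPD. The energy of the separated reactants was raised by four tenths of a kcal/mol, a correction fitted to DFT on related steps.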